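A: Start from the drawing of `C[c:5]1[o:8][cH:1]c([NH2:7])[cH:3]1`. It is a five-membered ring with one oxygen, O8. O8 is bonded to C5 on one side and to C1 on the other. C5 carries the methyl group and is also bonded to C3. The amino nitrogen N7 sits on the unlabelled ring carbon that lies between C1 and C3.

B: So N7 is one carbon away from C1. What does the step do with that?

A: The whole step is `C[c:5]1[o:8][cH:1]c([NH2:7])[cH:3]1>>C[C:5]([O-:8])=[CH:3]C1=[CH:1][NH2+:7]1`. N7-C1 forms, which closes a three-membered ring of N7, C1 and the carbon between them. C1-O8 breaks, which opens the oxygen ring.

B: And the formal charges in `C[C:5]([O-:8])=[CH:3]C1=[CH:1][NH2+:7]1`?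

A: N7 keeps both hydrogens, now has four bonds and is drawn positive. O8 stays on C5 alone and is drawn negative. The chain from C5 through C3 leads to the small ring.

B: Where were the geometries found?

A: The saddle point and the minima on both sides were optimised at B3LYP-D3(BJ)/def2-SVP; the other levels are single points on those structures. As a convention, barriers are counted from the minimum at the reactant end of the path; unless something else is named they are given in electronic energy, in the gas phase, at B3LYP-D3(BJ)/def2-SVP.

B: Then two questions. What does each change of level do to the barrier? And how high is the barrier at each level?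

A: The shifts come before the heights. For one of the other levels, in electronic energy in the gas phase, the change from B3LYP-D3(BJ)/def2-SVP to M06-2X/def2-TZVP//B3LYP-D3(BJ)/def2-SVP raises the barrier, counted from the minimum at the reactant end of the path, by 2.9 kcal/mol.

B: And the remaining level?

A: There, in electronic energy in the gas phase, the change from B3LYP-D3(BJ)/def2-SVP to ωB97M-V/def2-TZVP//B3LYP-D3(BJ)/def2-SVP moves the barrier, counted from the minimum at the reactant end of the path, by 0.0 kcal/mol, which counts as about the same.

B: Now the heights themselves, in the same order of levels.

A: For this ring opening, the barrier in electronic energy above the minimum at the reactant end of the path in the gas phase, always with the saddle point and the minima on both sides as optimised at B3LYP-D3(BJ)/def2-SVP, comes to 78.6 kcal/mol at B3LYP-D3(BJ)/def2-SVP, 81.6 kcal/mol at M06-2X/def2-TZVP and 78.7 kcal/mol at ωB97M-V/def2-TZVP.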